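What sits on the reacting atoms, before any energy is asked for? The step as drawn is `O=c1o[cH:5][cH:4][cH:8][cH:2]1.O=C[C:9](Br)=[CH2:6]>>O=C[C@@:9]1(Br)[C@H:2]2C(=O)O[C@H:5]([CH:4]=[CH:8]2)[CH2:6]1`. In the ring, C5 is bonded to the ring oxygen, and C2 is bonded to the ring carbon that carries the carbonyl oxygen. In the open-chain partner, C9 carries a bromine and a formyl group, and C6 is a methylene end.

The step drawn here, read from left to right, is a Diels-Alder reaction of a 2-pyrone with an alkene.

Two bonds form, C2-C9 and C5-C6. The bromine-bearing carbon is joined to the ring carbon next to the carbonyl group, and the methylene end is joined to the ring carbon next to the ring oxygen. In the drawn product, C9-C6 drops to a single bond. C8-C4 rises to a double bond.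

What has to be known now? How high is the barrier of this step, and where does the product lie? And a number needs its conditions: does the barrier stay put when the level is exchanged and the structures are left alone? The saddle point and the minima on both sides were optimised at B3LYP-D3(BJ)/def2-SVP. The transition state is s-cis: the non-reacting carbonyl group on C9 has its oxygen on the same side of its bond to C9 as the double bond C9-C6. Every other level here is a single point on those geometries.

The level is B3LYP-D3(BJ)/def2-SVP in the gas phase, the energies are given in electronic energy and a barrier is counted from the separated molecules, unless something else is named.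

How high is the saddle point at the level on which it was found? The calculation has a 14.6 kcal/mol barrier at B3LYP-D3(BJ)/def2-SVP in the gas phase, in electronic energy, above the separated molecules. Is that number tied to its level? A first single point on the same structures gives a 25.3 kcal/mol barrier at B3LYP/6-31G(d)//B3LYP-D3(BJ)/def2-SVP in the gas phase, in electronic energy, above the separated molecules. A second one brings a 19.0 kcal/mol barrier at B3LYP-D3(BJ)/def2-TZVP//B3LYP-D3(BJ)/def2-SVP in the gas phase, in electronic energy, above the separated molecules. The third holds a 12.0 kcal/mol barrier at PBE0-D3(BJ)/def2-SVP//B3LYP-D3(BJ)/def2-SVP in the gas phase, in electronic energy, above the separated molecules. The fourth comes to a 15.4 kcal/mol barrier at PBE0-D3(BJ)/def2-TZVP//B3LYP-D3(BJ)/def2-SVP in the gas phase, in electronic energy, above the separated molecules.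

Now the other end of the path: where does the product lie against the separate reactants? The optimisation itself has a -24.7 kcal/mol reaction energy at B3LYP-D3(BJ)/def2-SVP in the gas phase, in electronic energy, between the separate, relaxed molecules of the two sides. The first single point gives a -14.3 kcal/mol reaction energy at B3LYP/6-31G(d)//B3LYP-D3(BJ)/def2-SVP in the gas phase, in electronic energy, between the separate, relaxed molecules of the two sides. The second brings a -17.7 kcal/mol reaction energy at B3LYP-D3(BJ)/def2-TZVP//B3LYP-D3(BJ)/def2-SVP in the gas phase, in electronic energy, between the separate, relaxed molecules of the two sides. The third holds a -34.5 kcal/mol reaction energy at PBE0-D3(BJ)/def2-SVP//B3LYP-D3(BJ)/def2-SVP in the gas phase, in electronic energy, between the separate, relaxed molecules of the two sides. The fourth comes to a -28.8 kcal/mol reaction energy at PBE0-D3(BJ)/def2-TZVP//B3LYP-D3(BJ)/def2-SVP in the gas phase, in electronic energy, between the separate, relaxed molecules of the two sides.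

One question remains for the barrier: how large is each difference from the level of the optimisation, taken in the same order? For the first single point, from B3LYP-D3(BJ)/def2-SVP to B3LYP/6-31G(d)//B3LYP-D3(BJ)/def2-SVP the barrier, counted from the separated molecules, rises by 10.7 kcal/mol; both barriers are in electronic energy in the gas phase. For the second, from B3LYP-D3(BJ)/def2-SVP to B3LYP-D3(BJ)/def2-TZVP//B3LYP-D3(BJ)/def2-SVP the barrier, counted from the separated molecules, rises by 4.4 kcal/mol; both barriers are in electronic energy in the gas phase. With the third, from B3LYP-D3(BJ)/def2-SVP to PBE0-D3(BJ)/def2-SVP//B3LYP-D3(BJ)/def2-SVP the barrier, counted from the separated molecules, falls by 2.6 kcal/mol; both barriers are in electronic energy in the gas phase. And with the fourth, from B3LYP-D3(BJ)/def2-SVP to PBE0-D3(BJ)/def2-TZVP//B3LYP-D3(BJ)/def2-SVP the barrier, counted from the separated molecules, moves by 0.8 kcal/mol: the two values count as about the same; both barriers are in electronic energy in the gas phase.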